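`O=[C:7]1[CH2:9][C@@H:5](c2cccc(C(F)(F)F)c2)[O:8]1`

On C5 of the reactant `O=[C:7]1[CH2:9][C@@H:5](c2cccc(C(F)(F)F)c2)[O:8]1` sit one hydrogen and a benzene ring that carries the trifluoromethyl group in the meta position. Next to C5 stands C9, a methylene, which is bonded to C7, the carbonyl carbon. O8 links C7 back to C5. The molecule is a four-membered cyclic ester. What must change can also be read off. The bonds C9-C7 and C5-O8 break. C9-C5 rises to a double bond, and O8-C7 rises to a double bond. The products are `O=C=O` and `C=Cc1cccc(C(F)(F)F)c1`.

From these structures the forecaster reasoned that both ring bonds would break in one concerted event. It expected the aryl ring on C5 to ease the stretching of C5-O8 by delocalizing charge. The forecaster reasoned that the meta trifluoromethyl group would withdraw only inductively and nudge the barrier up slightly. The forecaster judged that the barrier would stay below that of a plain alkyl lactone, yet two partly broken bonds would still cost energy. The forecaster expected the reaction to run downhill in electronic energy, since linear carbon dioxide and a conjugated styrene should be very stable.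

Before any figure means anything, one must ask what it is counted in and from where. The level is ωB97M-V/def2-TZVP//B3LYP-D3(BJ)/def2-SVP in the gas phase and the energies are given in electronic energy, unless something else is named; a barrier is counted from the reactant at its lowest located minimum.

How high, on those terms, is the saddle point? The calculation places the step at a barrier in electronic energy above the reactant at its lowest located minimum at ωB97M-V/def2-TZVP//B3LYP-D3(BJ)/def2-SVP in the gas phase that comes to 40.4 kcal/mol. The blind forecast of 35.0 kcal/mol for the barrier in electronic energy above the reactant at its lowest located minimum at ωB97M-V/def2-TZVP//B3LYP-D3(BJ)/def2-SVP in the gas phase was 5.4 kcal/mol too low. And what is the balance between the two sides? The separated molecules come out with a -10.1 kcal/mol reaction energy in electronic energy between the separate, relaxed molecules of the two sides at ωB97M-V/def2-TZVP//B3LYP-D3(BJ)/def2-SVP in the gas phase. As for the energy of the whole reaction, the blind forecast of -15.0 kcal/mol for the reaction energy in electronic energy between the separate, relaxed molecules of the two sides at ωB97M-V/def2-TZVP//B3LYP-D3(BJ)/def2-SVP in the gas phase was 4.9 kcal/mol too low.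

Is that bare electronic barrier the one to quote? The first correction brings a barrier in electronic energy with zero-point energy above the reactant at its lowest located minimum at ωB97M-V/def2-TZVP//B3LYP-D3(BJ)/def2-SVP in the gas phase that comes to 37.9 kcal/mol. The enthalpy of activation is the difference in enthalpy between the saddle point and the reactant, which also counts the thermal energy of motion and the pressure-volume term. For that quantity the calculation arrives at a barrier in enthalpy above the reactant at its lowest located minimum at ωB97M-V/def2-TZVP//B3LYP-D3(BJ)/def2-SVP in the gas phase that comes to 38.2 kcal/mol. And the free energy? It comes as a barrier in free energy (harmonic, 1 atm) above the reactant at its lowest located minimum at ωB97M-V/def2-TZVP//B3LYP-D3(BJ)/def2-SVP in the gas phase that comes to 37.2 kcal/mol. What of the treatment of the low modes? The Grimme scheme yields a barrier in free energy (low modes after Grimme, 1 atm) above the reactant at its lowest located minimum at ωB97M-V/def2-TZVP//B3LYP-D3(BJ)/def2-SVP in the gas phase that comes to 37.5 kcal/mol. What of the standard state? The harmonic treatment there stands at a barrier in free energy (harmonic, 1 M) above the reactant at its lowest located minimum at ωB97M-V/def2-TZVP//B3LYP-D3(BJ)/def2-SVP in the gas phase that comes to 37.2 kcal/mol. Its counterpart is a barrier in free energy (low modes after Grimme, 1 M) above the reactant at its lowest located minimum at ωB97M-V/def2-TZVP//B3LYP-D3(BJ)/def2-SVP in the gas phase that comes to 37.5 kcal/mol.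

Does the figure depend on the method applied to fixed structures? Keeping the structures of the saddle point and of the minima on both sides as B3LYP-D3(BJ)/def2-SVP gave them, the barrier in electronic energy above the reactant at its lowest located minimum in the gas phase is 33.5 kcal/mol at B3LYP-D3(BJ)/def2-SVP, 40.9 kcal/mol at M06-2X/6-311+G(d,p), 44.2 kcal/mol at M06-2X/6-31G(d), 38.8 kcal/mol at ωB97X-D/def2-TZVP and 40.4 kcal/mol at ωB97M-V/def2-TZVP. How far does each level sit from the one that made the geometries? In electronic energy in the gas phase, the change from B3LYP-D3(BJ)/def2-SVP to ωB97X-D/def2-TZVP//B3LYP-D3(BJ)/def2-SVP raises the barrier, counted from the reactant at its lowest located minimum, by 5.2 kcal/mol. Likewise, in electronic energy in the gas phase, the change from B3LYP-D3(BJ)/def2-SVP to M06-2X/6-311+G(d,p)//B3LYP-D3(BJ)/def2-SVP raises the barrier, counted from the reactant at its lowest located minimum, by 7.4 kcal/mol. Finally, in electronic energy in the gas phase, the change from B3LYP-D3(BJ)/def2-SVP to M06-2X/6-31G(d)//B3LYP-D3(BJ)/def2-SVP raises the barrier, counted from the reactant at its lowest located minimum, by 10.7 kcal/mol.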